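Student: How high does the calculation put the barrier for opening this ring by a hydrogen shift, and how did a forecast made from the structures alone compare?

Let us begin with what the forecaster could see. It had the reactant `[H]/N=C1/N[C@@H:1]([OH:5])[CH2:3]O1`, the product `[H]/N=C(/N[CH:1]=[O:5])O[CH3:3]`, the list of bonds that change, and the method and medium. It had no length, no energy and no bond order from any calculation.

What the drawings show is open to anyone. The reactant is a five-membered ring in which C1 carries the hydroxyl group made of O5 and H5, and C3 is the neighbouring ring methylene group, bonded to the ring oxygen. Between reactant and product C3-C1 breaks, O5-H5 breaks and C3-H5 forms. In the product the ring is open, C1 is a formyl carbon on nitrogen, and C3 is part of a methyl group on oxygen. The reacting atoms C1, O5, H5 and C3 form a ring of four atoms at the transition state.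

From there the forecaster reasoned toward a barrier. It thought that a four-membered arrangement with a strongly bent hydrogen transfer would be costly. It argued that a breaking carbon-carbon bond should be a poor place for a hydrogen to land, and that the new carbonyl bond would give back energy only once C1 and C3 were well separated. The forecaster judged that the nitrogen next to C1 and the oxygen next to C3 would help somewhat. On the geometry, it expected the carbon-carbon bond to be stretched but not gone, and it expected the new carbon-hydrogen bond to be long. The forecaster assumed that cleavage and transfer would both be partly done and that the product would not lie strongly below the reactant, so it guessed a central transition state.

Now the geometry that the calculation gives. The two bonds that break appear as C3-C1 at 1.53 Å in the reactant as the data set optimised it and O5-H5 at 0.96 Å. The saddle point shows C3-C1 at 1.96 Å and O5-H5 at 1.32 Å and C3-H5 at 1.44 Å at the transition state. For reference, the finished bond to hydrogen appears as C3-H5 at 1.09 Å in the product as the data set optimised it.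

Lengths alone do not say what share of its change each bond has made, and for that a convention is needed: the bond orders are of Wiberg's kind, in the IAO basis and the charges are IAO charges, at B3LYP-D3(BJ)/def2-SVP on the data set's geometries. At the saddle point the calculation finds C3-C1 with a bond order of 0.40 at the transition state, O5-H5 with a bond order of 0.26 and C3-H5 with a bond order of 0.26. The bond between the formyl carbon and its oxygen appears as C1-O5 with a bond order of 1.17. On the share of change: C3-C1 has made 59% of its change in bond order, and O5-H5 has made 70% of its change in bond order. For the forming bond, C3-H5 has made 27% of its change in bond order. Over the set, on average the three forming and breaking bonds stand at 52% of their change in bond order. The charges at the carbon that receives the hydrogen are -0.06 e on C3 in the reactant as the data set optimised it and -0.24 e on C3 at the transition state.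

The question of height needs a convention as well: unless something else is named, an energy here is an electronic energy at ωB97X-D3/def2-TZVP in the gas phase, and a barrier is counted from the reactant as the data set optimised it. Bond orders, charges and any energy named at B3LYP-D3(BJ)/def2-SVP are ours, on the geometries of the data set of Grambow, Pattanaik and Green; the energies at ωB97X-D3/def2-TZVP are that set's own; it checked that the motion of the imaginary mode fits the bonds that change, and it reports no path followed down from the saddle point. The data set lists this step in the opposite direction: the side told here as the reactant is the one that it lists as the product, and the barrier told here is counted from the data set's own energies of the saddle point and of that side. With that in place, the calculation gives a barrier in electronic energy at ωB97X-D3/def2-TZVP in the gas phase (above the reactant as the data set optimised it) that comes to 92.1 kcal/mol. Between the two sides it gives a reaction energy of -3.3 kcal/mol in electronic energy at ωB97X-D3/def2-TZVP in the gas phase (between the two sides as the data set optimised them). For the way back it gives a reverse barrier in electronic energy at ωB97X-D3/def2-TZVP in the gas phase (above the product as the data set optimised it) that comes to 95.4 kcal/mol.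

That leaves the verdicts, item by item. On the carbon-carbon distance: the blind forecast of 2.05 Å for C3-C1 at the transition state came out 0.09 Å too long, which counts as a hit. On the distance from carbon to hydrogen: the forecast of 1.45 Å for C3-H5 came out 0.01 Å too long, which counts as a hit. On the position of the saddle point: the blind forecast that the transition state would be central holds: the saddle point is central. On the height: the blind forecast of 64.0 kcal/mol for the barrier in electronic energy at ωB97X-D3/def2-TZVP in the gas phase (above the reactant as the data set optimised it) came out 28.1 kcal/mol too low.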